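`COC[N:3]=[N+:1]=[N-:7].CC(=O)[C:2](C)=[CH2:6]>>COC[N:3]1[N:1]=[N:7][CH2:6][C@:2]1(C)C(C)=O`

`CC[N:3]=[N+:1]=[N-:7].CC(=O)[C:2](C)=[CH2:6]>>CC[N:3]1[N:1]=[N:7][CH2:6][C@:2]1(C)C(C)=O`

As drawn, from left to right, either reaction is a 1,3-dipolar cycloaddition of an azide to an alkene.

The single change between the two structures lies on the azide: the methoxymethyl member carries a methoxymethyl group on N3, where the ethyl member carries an ethyl group. Each group is joined to N3 through a methylene carbon. In the methoxymethyl group an oxygen atom links that carbon to a methyl group; in the ethyl group the methyl group stands on that carbon directly. N3 is an atom that gains a bond, which places the change directly on a reacting atom. The rest of the drawing is common to the two reactions. The azide is a chain of three nitrogen atoms, N3, N1 and N7, with a formal positive charge on N1 and a formal negative charge on N7. The partner is one enone, whose double bond joins C2, bearing a methyl group and an acetyl group, to C6, a terminal methylene. Two bonds form, N3-C2 and N7-C6. N3-N1 drops to a single bond, and C2-C6 drops to a single bond. Each product is a triazoline, a ring of five atoms running N3, N1, N7, C6, C2, with a double bond between N1 and N7 and with no formal charges. N3 keeps its group outside the ring, and C2 holds the methyl and acetyl groups.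

The kind of energy and the medium stay the same throughout: electronic energy, in the gas phase; no structure is optimised anew for either level: the geometries are those of B3LYP-D3(BJ)/def2-SVP; gaps of 1.0 kcal/mol or less are left uncalled; both members' barriers are counted from the separated molecules. The methoxymethyl member's barrier stands at 20.7 kcal/mol and the ethyl member's at 19.5 kcal/mol at M06-2X/def2-TZVP; the gap is 1.2 kcal/mol, and the lower barrier is the ethyl member's. At ωB97M-V/def2-TZVP the barrier is 18.1 kcal/mol for the methoxymethyl member and 17.1 kcal/mol for the ethyl member; with 1.0 kcal/mol between the two, the barriers are too close to call. Between M06-2X/def2-TZVP and ωB97M-V/def2-TZVP the two barriers move by -2.6 kcal/mol (the methoxymethyl member) and -2.4 kcal/mol (the ethyl member); with its sign, as the ethyl member's barrier less the methoxymethyl member's, the gap reads -1.2 kcal/mol and then -1.0 kcal/mol: a move of 0.2 kcal/mol. With 490 pairs of 505 reactions of this class counted, a barrier's move has a median size of 2.3 kcal/mol, a gap's move one of 0.2 kcal/mol, and eight of ten gaps move by no more than 0.4 kcal/mol; counted over the 271 pairs whose gap is called at M06-2X/def2-TZVP: the same order at ωB97M-V/def2-TZVP in 256, the other order in none, too close to call in 15; the count takes in this pair too. As for a further pair of this class, carry the gap over from M06-2X/def2-TZVP to ωB97M-V/def2-TZVP unchanged and allow 0.4 kcal/mol, which covers eight cases of ten; a barrier by itself moves by 2.3 kcal/mol in the median, at least twice as far as a gap (0.2 kcal/mol); these numbers are on the change of level alone, not on how true either level is. For this pair the gap's move is 0.2 kcal/mol: within the 0.4 kcal/mol that covers eight cases of ten; and the order that is called at M06-2X/def2-TZVP cannot be called at ωB97M-V/def2-TZVP.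

How often such an estimate holds was counted on some computed cases of the class; for further cases it may hold less often.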